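`C=CC[N:8]=[N+:5]=[N-:3].FC(F)(F)[C:1]#[CH:4]`

Question: which bonds have to be made and broken between N8, N5, N3, C1 and C4 in `C=CC[N:8]=[N+:5]=[N-:3].FC(F)(F)[C:1]#[CH:4]>>C=CC[n:8]1[n:5][n:3][c:1](C(F)(F)F)[cH:4]1`, and what stands at those atoms on each side?

The step drawn here, read from left to right, is a 1,3-dipolar cycloaddition of an azide to an alkyne.

Answer: N8-C4 and N3-C1 are the two bonds to make, and both are new on the product side. No pair of atoms loses its link, so nothing is broken outright. C4-C1 is a triple bond on the left and a ring bond on the right; N8-N5 and N5-N3 are each a double bond on the left and a ring bond on the right. The azide is allyl azide, a chain of three nitrogens: N8 carries the allyl group through its methylene carbon, N5 in the middle bears the formal plus charge, and N3 at the end bears the formal minus charge. The alkyne is trifluoropropyne: C1 carries the trifluoromethyl group and C4 carries the one hydrogen. The product is a triazole, a five-membered ring of N8, N5, N3, C1 and C4, with no formal charge on any atom.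

All energies are electronic energies in the gas phase; each reaction energy is taken between the separate, relaxed molecules of the two sides; both levels are run on one set of geometries, from B3LYP-D3(BJ)/def2-SVP. For this step the calculation gives a reaction energy of -77.9 kcal/mol at M06-2X/def2-TZVP and of -80.7 kcal/mol at ωB97M-V/def2-TZVP; that is a shift of -2.8 kcal/mol. In this class, with 427 steps counted, the shift has a median of -3.5 kcal/mol, eight of ten from -4.5 kcal/mol to -3.1 kcal/mol; among those counted, this step lies over that span. On a further step of the class, the reaction energy at ωB97M-V/def2-TZVP is estimated as the one at M06-2X/def2-TZVP less 3.5 kcal/mol, with a margin of 1.0 kcal/mol (how far that span reaches from its median); what the margin covers is the shift's spread among the counted steps, not the error of either level. For this step the rule yields -77.9 kcal/mol less 3.5 kcal/mol, that is -81.4 kcal/mol; the value computed at ωB97M-V/def2-TZVP is -80.7 kcal/mol, 0.7 kcal/mol away, inside the margin; since the margin is the span's longer side, a step beyond the end nearer the median can still lie inside it.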